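Which bonds change in the step `O=C(C(F)(F)F)[C:7]#[N+:5][S-:8].C/[N:1]=[CH:9]/CC(F)(F)F>>C[N:1]1[C:7](C(=O)C(F)(F)F)=[N:5][S:8][C@H:9]1CC(F)(F)F`, and what does the calculation give for its two sides?

On the left stand two molecules. In `O=C(C(F)(F)F)[C:7]#[N+:5][S-:8]` the reacting carbon C7 bears a trifluoroacetyl group, whose carbonyl carbon is joined directly to it, and a chain runs from C7 through N5 to S8, with a formal positive charge on N5 and a formal negative charge on S8. In `C/[N:1]=[CH:9]/CC(F)(F)F` the reacting nitrogen N1 bears a methyl group and is double-bonded to C9. C9 bears a hydrogen and a trifluoroethyl group, whose methylene end is the atom joined to C9.

As drawn, from left to right, this step is a 1,3-dipolar cycloaddition of a nitrile sulfide to an imine.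

On the right stands one molecule, `C[N:1]1[C:7](C(=O)C(F)(F)F)=[N:5][S:8][C@H:9]1CC(F)(F)F`, with a five-membered ring of N1, C7, N5, S8 and C9. Two bonds are new. C7-N1 forms between the nitrile carbon and the imine nitrogen. S8-C9 forms between the terminal sulfur and the imine carbon. No bond is gone outright. N1-C9 drops to a single bond. C7-N5, triple on the left, is a double bond on the right. The formal charges on N5 and S8 of the left side have no counterpart in the product, which is drawn neutral at every atom. C9 is a stereocentre in the product, drawn in one configuration.

The class is one in which two molecules become one; everything here is at B3LYP-D3(BJ)/def2-SVP in the gas phase, the geometries and harmonic frequencies too; for both reaction energies the reactant side's energy is taken off the product side's: a difference between the separate, relaxed molecules of the two sides; free energies are for ideal gases at 298.15 K, each species at 1 atm. This step has an electronic reaction energy of -45.3 kcal/mol; in free energy it stands at -26.8 kcal/mol: a correction of +18.5 kcal/mol. The entropy term alone comes to +15.8 kcal/mol: the product is one molecule where two moved and turned freely, and that motion is now vibration; beside the entropy term stands +2.7 kcal/mol of zero-point energy and thermal enthalpy. Across all classes, over 22,021 computed steps in which two molecules become one (none larger than 28 non-hydrogen atoms), the median correction is +18.1 kcal/mol, four in five from +16.1 kcal/mol to +19.7 kcal/mol; a step of an unknown class can go by this: add 18.1 kcal/mol to its electronic reaction energy, give or take 2.0 kcal/mol. That count is mostly of cycloadditions, though, and a whole class of any kind can lie outside its margin, often at about 15 kcal/mol. In this class by itself 69 steps are counted: a median correction of +17.5 kcal/mol, with four in five from +15.9 kcal/mol to +18.8 kcal/mol; this step's own correction lies inside that range. The reaction energy in free energy of a further step of this class is estimated by its electronic reaction energy plus 17.5 kcal/mol, the margin being 1.6 kcal/mol, as far as that range reaches from the median; the two margins come from how far the corrections scatter; the error of the level itself is in neither. On this step the coarser rule gives -27.2 kcal/mol against -26.8 kcal/mol computed: 0.4 kcal/mol apart, inside the coarser rule's margin of 2.0 kcal/mol. The class's rule on this step: -45.3 kcal/mol plus 17.5 kcal/mol gives -27.8 kcal/mol, 1.0 kcal/mol from the computed -26.8 kcal/mol, inside the class's margin of 1.6 kcal/mol; the nearer estimate is the coarser one.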